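Methoxy member: `N#C[C:6]#[N+:4][O-:5].CO[C:8]1=[CH:9]CCCC1=O>>CO[C@:8]12C(=O)CCC[C@H:9]1[O:5][N:4]=[C:6]2C#N`

Methyl member: `N#C[C:6]#[N+:4][O-:5].C[C:8]1=[CH:9]CCCC1=O>>C[C@:8]12C(=O)CCC[C@H:9]1[O:5][N:4]=[C:6]2C#N`

The pair shown is made of two reactions of a single class: from left to right as drawn, a 1,3-dipolar cycloaddition of a nitrile oxide to an alkene each time.

One swap separates the two drawings: the group on C8 is a methoxy group in the methoxy member and a methyl group in the methyl member. C8 is itself an atom whose bonds change, and the group is bonded to it on each side of both reactions. Each left-hand side holds two molecules. One is common to both members: the nitrile oxide, with C6 triple-bonded to N4, N4 bonded to O5, a formal plus on N4, a formal minus on O5, and a cyano group on C6. The other is a six-membered ring ketone with a C8-C9 double bond, C8 standing next to the carbonyl carbon. Each right-hand side holds one molecule. Two bonds form, C6-C8 and O5-C9, and they close a new five-membered ring of C6, C8, C9, O5 and N4, fused to the six-membered ring along C8-C9. C8-C9 drops to a single bond. C6-N4 goes from triple to double as drawn, and the formal charges are gone. No bond breaks as drawn.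

Reaction energies are ranked with their signs, the more negative being the lower, and not ranked at 1.0 kcal/mol or less apart; structures are not part of the comparison: reactants and products are those of B3LYP-D3(BJ)/def2-SVP, and so are the harmonic frequencies; the level B3LYP-D3(BJ)/def2-SVP and the gas phase are common to the four reaction energies; for both members the reaction energy is taken between the separate, relaxed molecules of the two sides, right-hand side less left-hand side; free energy is meant at 298.15 K, with each molecule as an ideal gas at 1 atm; both reactions join two molecules into one; the entropy lost with the free motion of two molecules enters only the free energy, with a plus sign.

In electronic energy the methoxy member shows a reaction energy of -34.3 kcal/mol, the methyl member one of -36.7 kcal/mol: a difference of 2.4 kcal/mol, and the methyl member lies lower.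

For the reaction energy in free energy the calculation returns -19.6 kcal/mol for the methoxy member and -21.4 kcal/mol for the methyl member: the methyl member is lower in reaction energy by 1.8 kcal/mol.

Subtracting the methoxy member's reaction energy from the methyl member's gives the energy of a formal exchange: the methyl member's reaction forwards, the methoxy member's backwards.

On going from electronic energy to free energy the reaction energy of the methoxy member shifts by +14.7 kcal/mol, the one of the methyl member by +15.3 kcal/mol; the difference reads -2.4 kcal/mol in electronic energy and -1.8 kcal/mol in free energy and so changes by 0.6 kcal/mol.

For this class the count runs over 865 pairs, which draw on 961 reactions: a reaction energy shifts by 17.2 kcal/mol in the median, a difference by 0.5 kcal/mol (sizes only); eight in ten differences change by 1.0 kcal/mol at most; for the 624 pairs that can be ranked in electronic energy, the ranking in free energy is the same in 553, reversed in none and too close to call in 71; that count includes this pair.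

If the pair is a new one of this class, carry the difference in electronic energy over unchanged; eight times out of ten the difference in free energy lies within 1.0 kcal/mol of that; the ranking is kept in 553 of 624 ranked pairs; single reaction energies are shifted at least twice as much, 17.2 kcal/mol against 0.5 kcal/mol in the median; whether the harmonic treatment is right in itself, these counts do not say.

Carried over unchanged, this pair's difference would be off by 0.6 kcal/mol, within the 1.0 kcal/mol allowed; in electronic energy as in free energy, the lower reaction energy belongs to the methyl member.

How often such an estimate holds was counted on some computed cases of the class; for further cases it may hold less often.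

On the same geometries the more reliable ωB97M-V/def2-TZVP gives electronic reaction energies of -45.3 kcal/mol for the methoxy member and -47.6 kcal/mol for the methyl member.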